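Notes to self on a pair of ring closures that differ in one group. Reading the drawn structures: the methyl member is `C[C:2]([C:8](N)=[O:6])=[C:7](C)C` and gives `C[C:2]1=[C:8](N)[O:6][C:7]1(C)C`; the amino member is `C[C:7](C)=[C:2](N)[C:8](N)=[O:6]` and gives `C[C:7]1(C)[O:6][C:8](N)=[C:2]1N`. The reacting chain is O6, C8, C2, C7. C7 carries two methyl groups in both members, and C8 carries an amino group in both. The group that varies sits on C2, which is bonded to C7 on one side and to C8 on the other. C2 gets no new bonding partner and gives none up. Between the reactant and the product, C7-O6 forms, C2-C7 drops to a single bond, C8-C2 rises to a double bond, and C8-O6 drops to a single bond. The reacting atoms form a ring of four atoms at the transition state, and the product is one molecule.

What would one say from the structures alone? The forecaster reasoned that the nitrogen lone pair on C2 would conjugate with the neighbouring double bond and push electron density onto C7. It reasoned that this would stabilise the open-chain reactant of the amino member and would make C7 a poorer acceptor for the approaching oxygen lone pair. The forecaster thought that a methyl group would be only a weak donor and would leave C7 more receptive. For the ring double bond of the product, the forecaster pictured three donors that would repel one another in the amino member, with a methyl group expected to do so to a smaller degree. The forecaster assumed that the geometric demands of the small ring would be the same in both members. It therefore expected the methyl member to reach its transition state more easily, by a clear margin.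

Convention for the energies: barriers are counted from the reactant as the data set optimised it on its own; unless something else is named they are given in electronic energy, in the gas phase, at B3LYP-D3/TZVP. The energies are the RGD1 data set's own, at B3LYP-D3/TZVP; the set assigned each saddle point to its reaction with a trained classifier and reports no path followed from any of them at a DFT level; bond orders and charges are ours, at B3LYP-D3(BJ)/def2-SVP on the data set's geometries. On which member comes out below the other: the blind forecast that the methyl member would have the lower barrier holds: the barrier in electronic energy at B3LYP-D3/TZVP in the gas phase (above the reactant as the data set optimised it on its own) for the amino member, 57.0 kcal/mol, is higher than that for the methyl member, 51.9 kcal/mol. Set side by side, the barrier in electronic energy at B3LYP-D3/TZVP in the gas phase (above the reactant as the data set optimised it on its own) of the amino member lies 5.1 kcal/mol above that of the methyl member. The blind forecast of 3.0 kcal/mol for the gap by which the methyl member would lie below the other, both barriers taken in electronic energy at B3LYP-D3/TZVP in the gas phase (above the reactant as the data set optimised it on its own), came out 2.1 kcal/mol too small.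

Now the two transition states. For charges and bond orders, the charges are IAO charges and the bond orders are of Wiberg's kind, in the IAO basis, at B3LYP-D3(BJ)/def2-SVP on the data set's geometries. Around the new bond, the two members are about the same in the C7-O6 distance, the charge on C7 and the charge on O6, all at the transition state. As to position, the transition state is central in both members. For the product side of the step, the reaction energy in electronic energy at B3LYP-D3/TZVP in the gas phase (between the molecules of the two sides, each as the data set optimised it on its own) for the methyl member, 34.0 kcal/mol, is lower than that for the amino member, 40.2 kcal/mol.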